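`CC[CH:3]=[C:1]=O.C1C[CH:7]=[CH:4]1`

As drawn, the ketene carries an ethyl group and one hydrogen on C3, next to the carbonyl carbon C1, and the cyclobutene carries one hydrogen and one ring methylene on each of its alkene carbons, C4 and C7: `CC[CH:3]=[C:1]=O.C1C[CH:7]=[CH:4]1>>CC[C@@H:3]1[C:1](=O)[C@H:4]2CC[C@@H:7]12`. The step drawn here, read from left to right, is a [2+2] cycloaddition of a ketene with an alkene to a cyclobutanone. The ketene here is ethylketene, an open chain of four carbons that ends in oxygen. Its terminal carbon C1 bears no hydrogen: it has two neighbours, C3 and the oxygen, and a double bond to each. The alkene partner is a ring of four carbons, with the double bond between C4 and C7. Two methylene groups complete that ring, one joined to C4 and the other to C7, and these two are joined to each other. No substituent stands on the ring, and as drawn only the labels tell C4 from C7. Across the arrow, two bonds form. C3-C7 forms between the ethyl-bearing carbon and one alkene carbon, and C1-C4 forms between the carbonyl carbon and the other alkene carbon. In the same step C3-C1 drops to a single bond and C4-C7 drops to a single bond, while the carbon-oxygen double bond stays as drawn. The product has one new four-membered ring, made up of C3, C1, C4 and C7, with the ketone at C1, and this ring is fused to the old ring along C4-C7. C3 still bears the ethyl group, and C3, C4 and C7 are drawn as stereocentres. Geometries from B3LYP-D3(BJ)/def2-SVP; on them electronic energies in the gas phase, barriers from the separated molecules. Between B3LYP-D3(BJ)/def2-SVP and ωB97M-V/def2-TZVP this step's barrier moves by +5.4 kcal/mol: from 19.8 kcal/mol to 25.2 kcal/mol. That move has a median of +5.5 kcal/mol in its class (87 steps computed alike) and runs from +4.8 kcal/mol to +6.7 kcal/mol in eight of ten: this step lies inside that span. For a next step of this class computed alike: add the class's median to the barrier at B3LYP-D3(BJ)/def2-SVP and allow for 1.2 kcal/mol: in eight of ten or more of these steps the sum lay that near the barrier at ωB97M-V/def2-TZVP. For this step too the sum came within the allowance: 25.3 kcal/mol, 0.1 kcal/mol from its barrier at ωB97M-V/def2-TZVP; taken as it is, the barrier at B3LYP-D3(BJ)/def2-SVP misses that at ωB97M-V/def2-TZVP by 5.4 kcal/mol; this step is itself among the 87 steps counted.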